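On the left of `C=[N:1][C:5](=C)[N:9]=[C:4](N)N>>C=[N:1][C:4](N)(N)[N:9]=[C:5]=C`, two amino groups sit on C4, a methylene end sits on C5 through a double bond, and a second methylene end sits on N1 through a double bond. The steps of one class all share one pattern of changing bonds between the same elements; in this step a carbon-nitrogen bond forms, a carbon-nitrogen bond breaks, a carbon-nitrogen single bond becomes a double bond and a carbon-nitrogen double bond becomes a single bond; the members are steps that start from one molecule, taken from a public data set and computed anew. In the steps of one class the same bonds change and the same ones share an atom; the members have at most 10 non-hydrogen atoms.

What is the reactant? It is an open-chain guanidine with C4 as its central carbon, double-bonded to N9. A single bond joins N9 to C5, and a single bond joins C5 to N1. N9 and C5 stand between C4 and N1, which share no bond in this molecule.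

Which bonds change, and between which atoms? C4-N1 forms and C5-N1 breaks. C4-N9 drops to a single bond, and C5-N9 rises to a double bond. At the saddle point the reacting atoms N1, C5, N9 and C4 form a ring of four atoms.

What is new in the product? It is a ketenimine, with two cumulated double bonds running from the methylene carbon through C5 to N9. C4 now bears four nitrogen atoms, all by single bonds: N1, N9 and the two amino groups. C5 bears N9 and its methylene end, each by a double bond.

The two barriers told here count from the minimum at the reactant end of the path; in this class one molecule passes through the saddle point; all at B3LYP-D3(BJ)/def2-SVP in the gas phase, the geometries and harmonic frequencies too. At absolute zero the vibrations still hold energy, the zero-point energy; its change up to the saddle point corrects the electronic barrier. With zero-point energy the barrier of this step reads 66.5 kcal/mol, in electronic energy 70.0 kcal/mol: they differ by the correction, -3.5 kcal/mol.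

In the 99 steps counted for this class the median correction is -1.6 kcal/mol, four in five from -2.5 kcal/mol to -0.8 kcal/mol; this step's correction lies under that range. For a further step of the class: its electronic barrier less 1.6 kcal/mol, margin 0.9 kcal/mol: enough in at least four of five counted steps. Here: 70.0 kcal/mol less 1.6 kcal/mol leaves 68.4 kcal/mol, against 66.5 kcal/mol computed: 1.9 kcal/mol apart, outside the margin.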